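In `C1C[N+:9]([O-:8])=[CH:2]C1.CCS(=O)(=O)[C:5]#[N:4]>>CCS(=O)(=O)[C:5]1=[N:4][C@@H:2]2CCC[N:9]2[O:8]1` two bonds have to be made, C2-N4 and O8-C5, and what has to be given up is one of the two links of C2-N9 and one of the three links of N4-C5. The step drawn here, read from left to right, is a 1,3-dipolar cycloaddition of a nitrone to a nitrile.

The nitrone is `[O-:8][N+:9]1=[CH:2]CCC1`, a five-membered ring of one nitrogen and four carbons. N9 is the ring nitrogen and carries the formal positive charge. Outside the ring it holds O8, which carries the formal negative charge. C2 is the ring carbon double-bonded to N9; its other substituents are one hydrogen and a methylene group of the ring. The remaining ring atoms are all methylene carbons, and the last of them closes the ring on N9.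

The nitrile is `CCS(=O)(=O)[C:5]#[N:4]`. Its triple bond joins C5 and N4. N4 is the terminal atom of the chain and holds nothing else. C5 holds the sulfonyl group directly: the sulfur is bonded to C5, to two oxygens and to an ethyl group. Neither C5 nor N4 has a hydrogen.

The two partners meet in this way: C2, the carbon end of the nitrone, bonds to N4, the nitrogen end of the nitrile, and O8 bonds to C5, the carbon that holds the sulfonyl group. At the saddle point the reacting atoms C2, N4, C5, O8 and N9 form a ring of five atoms.

The product is `CCS(=O)(=O)[C:5]1=[N:4][C@@H:2]2CCC[N:9]2[O:8]1`. In it, C2-N9 drops to a single bond, and N4-C5, a triple bond in the nitrile, is drawn as a double bond. O8 and N9 are joined by a single line on both sides of the arrow, and their formal charges are gone from the drawing. The new five-membered ring holds one oxygen, two nitrogens and two carbons, and it shares C2 and N9 with the original ring, which gives a fused bicycle. C2 now holds its hydrogen, N4, N9 and a methylene carbon, and it is drawn as a stereocentre. The sulfonyl group stays on C5, with its ethyl group as it was.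

How far a bond has come means the share that it has made of its change in Wiberg bond order between the path's two ends; energies are electronic, at B3LYP-D3(BJ)/def2-SVP, in the gas phase, counted from the complex of the two partners. 14.0 kcal/mol is the barrier, -17.4 kcal/mol the reaction energy. The saddle point in numbers: C2-N4 2.11 Å (bond order 0.35) and O8-C5 1.78 Å (bond order 0.50). 40%: so far, on the mean, the two forming bonds have come at the saddle point; over 57 steps of the class, computed alike, the median is 40%, and the middle eight tenths run from 36% to 42%: this step lies inside that span. Halved at the median of their reaction energies, -16.6 kcal/mol, these steps show a median of 39% at the saddle points of the more downhill half and of 41% in the other half: in this class the bonds have come less far at the saddle points of the more downhill steps; this step is of the more downhill half. Its class beside two others computed alike, in the order of their median reaction energies; each gives that median and the median of how far the bonds have come at the saddle points: 169 steps of the kind a retro-Diels-Alder loss of carbon dioxide from the bicyclic adduct of a 2-pyrone and an alkyne: -53.1 kcal/mol, 39%; this step's own class, 57 steps: -16.6 kcal/mol, 40%; 85 steps of the kind a retro-hetero-Diels-Alder loss of sulfur dioxide from a sultine to a diene: +7.3 kcal/mol, 55%. Eight of ten or more of the steps of this step's class keep within 4 points of its median; allow for as much on a next step of the class; less far the more downhill that next step is.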